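Notes to self on the ring closure of `[CH2:1]=[C:4](O)[N:5]=[C:6](C)C` to `CC1(C)CC(O)=N1`. The forecaster could see the two structures, the list of bonds that change, the method and the questions asked. It could see no energy, no length and no bond order from the calculation.

What the drawing says: the chain runs C1, C4, N5, C6. C4 carries the hydroxy group and C6 carries two methyl groups. C6-C1 forms, so a ring of four atoms closes. C4-C1 drops to a single bond, C4-N5 rises to a double bond and C6-N5 drops to a single bond. In labelled form the step is `C[C:6](C)=[N:5][C:4](O)=[CH2:1]>>C[C:6]1(C)[N:5]=[C:4](O)[CH2:1]1`.

Now the forecast. The forecaster reasoned that the two chain ends would have to twist toward each other. It thought that the transition state would pay for lost conjugation and for bending the chain into a small ring in one go. The forecaster judged the open form to be helped by its conjugation and by the hydroxy group on the chain. It reasoned that the two methyl groups would help the open imine as well. The forecaster concluded that the closure would cost energy overall, so it expected a transition state already looking much like the ring. The new bond was expected to be well on its way at that point, with the two carbons already close. The barrier was expected to be high, since the forecaster thought both costs would fall due before the bond is made.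

Now the calculation, geometry to begin with. At the saddle point it gives C6-C1 measuring 2.22 Å at the transition state, and the finished ring has C6-C1 measuring 1.57 Å at the product end of the path. A word on definitions: charges are IAO charges and bond orders are Wiberg bond orders in the IAO basis, at B3LYP-D3(BJ)/def2-SVP. The new bond shows a C6-C1 bond order of 0.49 at the transition state, and C6-C1 has made 47% of its change in bond order. Around the ring the calculation gives a C4-C1 bond order of 1.29, a C4-N5 bond order of 1.46 and a C6-N5 bond order of 1.30. As for the course of the path, the path has a single stage.

Next the energies, and the convention for them: the level is M06-2X/def2-TZVP//B3LYP-D3(BJ)/def2-SVP in the gas phase and the energies are given in electronic energy, unless something else is named; a barrier is counted from the minimum at the reactant end of the path. The calculation gives a 38.2 kcal/mol barrier in electronic energy above the minimum at the reactant end of the path at M06-2X/def2-TZVP//B3LYP-D3(BJ)/def2-SVP in the gas phase. From end to end it gives a reaction energy of -2.2 kcal/mol in electronic energy between the minima at the two ends of the path at M06-2X/def2-TZVP//B3LYP-D3(BJ)/def2-SVP in the gas phase. At this level and between these minima, the forecast that the closure would cost energy overall does not hold.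

Verdicts, item by item. On the new bond: the blind forecast of 2.12 Å for C6-C1 at the transition state came out 0.10 Å too short, which counts as a hit. On where the saddle point lies along the path: the blind forecast that the transition state would be late does not hold: the transition state is central. On the height of the climb: the blind forecast of 44.0 kcal/mol for the barrier in electronic energy above the minimum at the reactant end of the path at M06-2X/def2-TZVP//B3LYP-D3(BJ)/def2-SVP in the gas phase came out 5.8 kcal/mol too high.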